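`[CH2:7]=[O+:3][O-:6].Brc1ccc([CH:4]=[CH2:1])cc1`

C7-C1 and O6-C4 are the two new bonds to be made in `[CH2:7]=[O+:3][O-:6].Brc1ccc([CH:4]=[CH2:1])cc1>>Brc1ccc([C@@H:4]2[O:6][O:3][CH2:7][CH2:1]2)cc1`; what has to give way to them?

The step drawn here, read from left to right, is a 1,3-dipolar cycloaddition of a carbonyl oxide to an alkene.

Look at the left side. What is the carbonyl oxide? It is a chain of three atoms: the methylene carbon C7, the middle oxygen O3 with a formal plus charge, and the terminal oxygen O6 with a formal minus charge. A double bond joins C7 and O3, and a single bond joins O3 and O6. And the alkene? It is para-bromostyrene: C1 is its terminal methylene end, C4 carries one hydrogen and the para-bromophenyl group, and a double bond joins the two carbons.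

What gives way, then? You lose no link between two atoms outright. C7-O3 drops to a single bond, and C1-C4 drops to a single bond.

Now the right side. You have one molecule there, a five-membered ring of C4, O6, O3, C7 and C1, and it carries no formal charges. C4 bears O6, the para-bromophenyl group and a hydrogen, and it is the one stereocentre as drawn. C7 and C1 are the two methylene groups of the ring.

Electronic energies in the gas phase are used throughout; by reaction energy is meant the difference between the separate, relaxed molecules of the two sides; one set of geometries, optimised at B3LYP-D3(BJ)/def2-SVP, serves both levels. For this step the calculation gives a reaction energy of -65.7 kcal/mol at B3LYP-D3(BJ)/def2-SVP and of -59.1 kcal/mol at B3LYP-D3(BJ)/def2-TZVP: a shift of +6.6 kcal/mol. For this class (241 counted steps), the median shift is +7.1 kcal/mol, with eight of ten between +6.5 kcal/mol and +8.1 kcal/mol; this step is among those counted and lies inside that span. On a further step of the class, its reaction energy at B3LYP-D3(BJ)/def2-SVP plus 7.1 kcal/mol stands for the one at B3LYP-D3(BJ)/def2-TZVP; 1.0 kcal/mol is the margin (how far that span reaches from its median); what the margin covers is the shift's spread among the counted steps, not the error of either level. Applied to this step, the rule turns -65.7 kcal/mol into -58.6 kcal/mol (plus 7.1 kcal/mol); the value computed at B3LYP-D3(BJ)/def2-TZVP is -59.1 kcal/mol, 0.5 kcal/mol away, inside the margin. With the geometries unchanged, a better level, ωB97M-V/def2-TZVP, gives this step a reaction energy of -70.1 kcal/mol.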